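`N(/c1ccc2c(CCC2)c1)=N\[C:5](=[C:7](\N)[N:8]1[CH2:6][CH2:2][CH2:3][CH2:4][CH2:1]1)C#N`

Start at the cyano group and walk inward with me. It sits on C5, which also carries an azo link out to a benzene ring with a fused saturated ring. C5 is double-bonded to C7, and C7 holds an amino group and N8. From N8 the chain C1-C4-C3-C2-C6 runs round and returns to N8. What moves here? The step is a piperidine ring moving out of its chair. You follow C1-C4-C3-C2-C6-N8, and the rest of the drawing rides along. The neural network potential OrbMol v2 gave both geometries and energies.

The forecaster took C1, C4, C3, C2 and C6 for plain methylene groups and started from the ordinary chair-to-twist-boat cost of a cyclohexane-like ring. N8 looked likely to shift that baseline: the alkene, polarised by the cyano and azo acceptors at C5, pulled on its lone pair and partly flattened it, while crowding from the amino group and the groups on C5 prevented full conjugation. A flatter nitrogen, the forecaster reasoned, had softer torsions about C1-N8 and C6-N8, and carbon-nitrogen bonds paid smaller eclipsing penalties than carbon-carbon bonds, which together eased the transition region. The chair also seemed to suffer strain between the alkene substituent and C1 and C6, and the twist-boat could relieve part of it, placing the end a little below its cyclohexane value. The azo and fused aryl groups were judged too distant to matter, and a small contact between the amino group and N8 was taken to change little along the path. The forecaster therefore committed to a barrier just below the carbocyclic value and an uphill end.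

What are the two ends of the step? The two minima are a chair and a twist-boat. Gas-phase electronic energy is meant, measured from the starting form, if nothing else is said. The step costs a 7.7 kcal/mol barrier in electronic energy. One starting conformer stands behind the barrier. On the barrier in electronic energy the forecaster offered 9.5 kcal/mol, which is 1.8 kcal/mol too high. Where does the step finish? The end lies 2.6 kcal/mol above the start in electronic energy. The guess of 4.5 kcal/mol for the end minus the start in electronic energy lay 1.9 kcal/mol too high. You can also read 5.1 kcal/mol in electronic energy for the reverse step. Beside these you get a barrier of 7.6 kcal/mol in free energy at 298 K, low modes treated after Grimme. The potential imitates ωB97M-V in def2-TZVPD. The free energy of the step at 298 K comes to 2.4 kcal/mol. How far does the ring travel? The total pucker of the ring goes from 0.56 Å in the chair to 0.58 Å in the transition state and to 0.76 Å in the twist-boat. And what does N8 do? The sum of the three bond angles at N8 reads 360° at the saddle, against about 360° in the chair and about 360° in the twist-boat. The twist about C7-N8 (zero when flat) is about 15° at the saddle point. Other ways out of this chair, and the other chair, were not computed.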